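How high is the barrier of this step, when several different numbers get quoted for the same saddle point?

Let us begin with the structures and read them slowly: `Fc1ccc([B:1](c2ccc(F)cc2)[CH2:4][C:7]#[N:5])cc1>>Fc1ccc([B:1](c2ccc(F)cc2)[N:5]=[C:7]=[CH2:4])cc1`. On the left, boron B1 carries two fluorophenyl rings, each with its fluorine para to boron, and the methylene carbon C4. C4 is joined to C7, the carbon of the cyano group, and N5 is the nitrogen at the end of that group. On the right, B1 keeps its two rings and is bonded to N5, and the chain runs from N5 through C7 to a terminal methylene at C4. So B1-N5 forms and B1-C4 breaks, while C4-C7 rises to a double bond and C7-N5 goes from triple as drawn to double as drawn.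

The step drawn here, read from left to right, is a 1,3 shift of boron from carbon to nitrogen in alpha-boryl nitriles.

That leaves some questions to settle. How high is the saddle point above the reactant? How far does that number move with the kind of energy, with the level, and with the medium? And where does the step end?

Unless something else is named, an energy here is an electronic energy at ωB97M-V/def2-TZVP on geometries from B3LYP-D3(BJ)/def2-SVP in the gas phase and a barrier is counted from the reactant at its lowest located minimum. On that convention the step has a barrier of 28.1 kcal/mol at ωB97M-V/def2-TZVP//B3LYP-D3(BJ)/def2-SVP in the gas phase, in electronic energy, above the reactant at its lowest located minimum.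

Now go through the kinds of energy, one at a time. With zero-point energy included, the step has a barrier of 26.7 kcal/mol at ωB97M-V/def2-TZVP//B3LYP-D3(BJ)/def2-SVP in the gas phase, in electronic energy with zero-point energy, above the reactant at its lowest located minimum. Moving on to enthalpy, the step has a barrier of 26.3 kcal/mol at ωB97M-V/def2-TZVP//B3LYP-D3(BJ)/def2-SVP in the gas phase, in enthalpy, above the reactant at its lowest located minimum.

The free energy of activation is the difference in Gibbs free energy between the transition state and the reactant at a given temperature and standard state. The harmonic treatment leaves the step with a barrier of 27.7 kcal/mol at ωB97M-V/def2-TZVP//B3LYP-D3(BJ)/def2-SVP in the gas phase, in free energy (harmonic, 1 atm), above the reactant at its lowest located minimum. Changing the standard state gives a barrier of 27.7 kcal/mol at ωB97M-V/def2-TZVP//B3LYP-D3(BJ)/def2-SVP in the gas phase, in free energy (harmonic, 1 M), above the reactant at its lowest located minimum. A separate treatment of the low modes gives a barrier of 27.3 kcal/mol at ωB97M-V/def2-TZVP//B3LYP-D3(BJ)/def2-SVP in the gas phase, in free energy (low modes after Grimme, 1 atm), above the reactant at its lowest located minimum. With that treatment and the other standard state, the step has a barrier of 27.3 kcal/mol at ωB97M-V/def2-TZVP//B3LYP-D3(BJ)/def2-SVP in the gas phase, in free energy (low modes after Grimme, 1 M), above the reactant at its lowest located minimum.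

Next, keep the geometries and change the method. With the saddle point and the minima on both sides kept as optimised at B3LYP-D3(BJ)/def2-SVP, the barrier in electronic energy above the reactant at its lowest located minimum in the gas phase comes to 29.4 kcal/mol at B3LYP-D3(BJ)/def2-SVP, 30.2 kcal/mol at B3LYP-D3(BJ)/6-31G(d), 25.6 kcal/mol at PBE0-D3(BJ)/def2-SVP and 28.1 kcal/mol at ωB97M-V/def2-TZVP. Each of two alternatives can also be set against the level that made the geometries. Set against B3LYP-D3(BJ)/def2-SVP, B3LYP-D3(BJ)/6-31G(d)//B3LYP-D3(BJ)/def2-SVP moves the barrier, counted from the reactant at its lowest located minimum, by 0.8 kcal/mol: the two values count as about the same; both barriers are in electronic energy in the gas phase. Set against B3LYP-D3(BJ)/def2-SVP, PBE0-D3(BJ)/def2-SVP//B3LYP-D3(BJ)/def2-SVP lowers the barrier, counted from the reactant at its lowest located minimum, by 3.8 kcal/mol; both barriers are in electronic energy in the gas phase.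

Last comes the medium, with two continuum models for each of two solvents. Going from the gas phase to a conductor-like polarizable continuum model of acetonitrile at B3LYP-D3(BJ)/def2-SVP, in electronic energy, raises the barrier, counted from the reactant at its lowest located minimum, by 2.1 kcal/mol. Likewise, going from the gas phase to the SMD (solvation model based on density) continuum model of acetonitrile at B3LYP-D3(BJ)/def2-SVP, in electronic energy, raises the barrier, counted from the reactant at its lowest located minimum, by 1.8 kcal/mol. For the second solvent, going from the gas phase to a conductor-like polarizable continuum model of toluene at B3LYP-D3(BJ)/def2-SVP, in electronic energy, raises the barrier, counted from the reactant at its lowest located minimum, by 1.2 kcal/mol. And going from the gas phase to the SMD (solvation model based on density) continuum model of toluene at B3LYP-D3(BJ)/def2-SVP, in electronic energy, moves the barrier, counted from the reactant at its lowest located minimum, by 0.5 kcal/mol: the two values count as about the same.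

Where, then, does the step lead? The step shows a -7.0 kcal/mol reaction energy at B3LYP-D3(BJ)/def2-SVP in the gas phase, in electronic energy, between the minima at the two ends of the path. The step also shows a -0.2 kcal/mol reaction energy at ωB97M-V/def2-TZVP//B3LYP-D3(BJ)/def2-SVP in the gas phase, in electronic energy, between the minima at the two ends of the path.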